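`CCC/[CH:5]=[CH:6]/[CH2:9][O:8][C:3](SC)=[S:1]`

What do people mean by "the barrier" of this step, when several different numbers get quoted for it?

Start with the ring of six atoms in which the bonds change: S1, C3, O8, C9, C6 and C5, in the reaction `CCC/[CH:5]=[CH:6]/[CH2:9][O:8][C:3](SC)=[S:1]>>CCC[C@H:5]([CH:6]=[CH2:9])[S:1][C:3](SC)=[O:8]`. On the left, S1 is double-bonded to C3, O8 links C3 to C9, C9 is attached to C6, and C6 is double-bonded to C5, the carbon that carries the propyl chain. S1-C5 forms and O8-C9 breaks. C3-O8 rises to a double bond, and C9-C6 rises to a double bond. S1-C3 drops to a single bond, and C6-C5 drops to a single bond. As drawn, from left to right, this step is a [3,3] rearrangement of an O-allylic thiono compound to the S-allylic thiolo compound, drawn as one step. At the saddle point the six atoms lie in a boat.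

So we have one saddle point to talk about. How high does it stand above the reactant? What happens to that height when the kind of energy changes, when the level changes, and when the medium changes?

We fix the convention first: the level is ωB97M-V/def2-TZVP//B3LYP-D3(BJ)/def2-SVP in the gas phase, the energies are given in electronic energy and a barrier is counted from the reactant at its lowest located minimum, unless something else is named. Begin with the bare electronic energy, where the step has a barrier that comes to 30.0 kcal/mol above the reactant at its lowest located minimum, in electronic energy at ωB97M-V/def2-TZVP//B3LYP-D3(BJ)/def2-SVP in the gas phase.

Now walk through the kinds of energy. Add the zero-point energy and the calculation has a barrier that comes to 28.4 kcal/mol above the reactant at its lowest located minimum, in electronic energy with zero-point energy at ωB97M-V/def2-TZVP//B3LYP-D3(BJ)/def2-SVP in the gas phase. The enthalpy of activation is the enthalpy of the transition state minus that of the reactant, with the thermal terms added to the electronic and zero-point energies. For this step the enthalpy comes out as a barrier that comes to 28.2 kcal/mol above the reactant at its lowest located minimum, in enthalpy at ωB97M-V/def2-TZVP//B3LYP-D3(BJ)/def2-SVP in the gas phase. Free energy is the next kind, and there the step has a barrier that comes to 29.1 kcal/mol above the reactant at its lowest located minimum, in free energy (harmonic, 1 atm) at ωB97M-V/def2-TZVP//B3LYP-D3(BJ)/def2-SVP in the gas phase. Changing the standard state gives a barrier that comes to 29.1 kcal/mol above the reactant at its lowest located minimum, in free energy (harmonic, 1 M) at ωB97M-V/def2-TZVP//B3LYP-D3(BJ)/def2-SVP in the gas phase. Treating the low modes after Grimme gives a barrier that comes to 28.8 kcal/mol above the reactant at its lowest located minimum, in free energy (low modes after Grimme, 1 atm) at ωB97M-V/def2-TZVP//B3LYP-D3(BJ)/def2-SVP in the gas phase. That same treatment with the other standard state gives a barrier that comes to 28.8 kcal/mol above the reactant at its lowest located minimum, in free energy (low modes after Grimme, 1 M) at ωB97M-V/def2-TZVP//B3LYP-D3(BJ)/def2-SVP in the gas phase.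

Next, keep the geometries and change the method. With the saddle point and the minima on both sides kept as optimised at B3LYP-D3(BJ)/def2-SVP, the barrier in electronic energy above the reactant at its lowest located minimum in the gas phase comes to 24.5 kcal/mol at B3LYP-D3(BJ)/def2-SVP, 23.5 kcal/mol at B3LYP-D3(BJ)/6-31G(d), 22.9 kcal/mol at B3LYP-D3(BJ)/def2-TZVP, 32.2 kcal/mol at M06-2X/6-31G(d) and 30.0 kcal/mol at ωB97M-V/def2-TZVP. Each of these values can be held against the first one in that row. Staying with that functional and changing the basis set, with B3LYP-D3(BJ)/def2-SVP as the reference, B3LYP-D3(BJ)/6-31G(d)//B3LYP-D3(BJ)/def2-SVP moves the barrier, counted from the reactant at its lowest located minimum, by no more than 1.0 kcal/mol, in electronic energy in the gas phase: the two values count as about the same. For the other basis set of that functional, with B3LYP-D3(BJ)/def2-SVP as the reference, B3LYP-D3(BJ)/def2-TZVP//B3LYP-D3(BJ)/def2-SVP gives a barrier, counted from the reactant at its lowest located minimum, that is 1.6 kcal/mol lower, in electronic energy in the gas phase. Changing the functional as well, with B3LYP-D3(BJ)/def2-SVP as the reference, M06-2X/6-31G(d)//B3LYP-D3(BJ)/def2-SVP gives a barrier, counted from the reactant at its lowest located minimum, that is 7.7 kcal/mol higher, in electronic energy in the gas phase.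

Solvent comes last, and the calculation has four shifts for it. The barrier, counted from the reactant at its lowest located minimum, falls by 1.3 kcal/mol on the way from the gas phase into a conductor-like polarizable continuum model of toluene, at B3LYP-D3(BJ)/def2-SVP, in electronic energy. With the second model of that solvent, the barrier, counted from the reactant at its lowest located minimum, moves by 0.9 kcal/mol on the way from the gas phase into the SMD (solvation model based on density) continuum model of toluene, at B3LYP-D3(BJ)/def2-SVP, in electronic energy: the two values count as about the same. Turning to the other solvent, the barrier, counted from the reactant at its lowest located minimum, falls by 2.4 kcal/mol on the way from the gas phase into a conductor-like polarizable continuum model of acetonitrile, at B3LYP-D3(BJ)/def2-SVP, in electronic energy. With its second model, the barrier, counted from the reactant at its lowest located minimum, falls by 2.1 kcal/mol on the way from the gas phase into the SMD (solvation model based on density) continuum model of acetonitrile, at B3LYP-D3(BJ)/def2-SVP, in electronic energy.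

Where does the step lead? The step has a -7.6 kcal/mol reaction energy between the minima at the two ends of the path, in electronic energy at B3LYP-D3(BJ)/def2-SVP in the gas phase. The step has a -8.7 kcal/mol reaction energy between the minima at the two ends of the path, in electronic energy at ωB97M-V/def2-TZVP//B3LYP-D3(BJ)/def2-SVP in the gas phase.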